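We begin at the reactant end of the path, before any bond has started to change. On the board goes the step: `CC/[C:3]([C:7](=[OH+])[CH:9]=[CH2:8])=[CH:6]\CC>>CC[C:3]1=[C:7](O)[CH+:9][CH2:8][C@@H:6]1CC`. The step drawn here, read from left to right, is a Nazarov cyclisation.

Let us read the left side slowly. C7 carries the oxygen, with its hydrogen and the formal positive charge. On one side of C7 stands C9, doubly bonded to the terminal methylene carbon C8. On the other side stands C3, which bears an ethyl group and is doubly bonded to C6, and C6 bears a second ethyl group. The carbons of the chain run C8, C9, C7, C3, C6, with the oxygen on the middle atom. At this end C8 and C6 have no bond to one another.

Now the right side. The drawing joins C8 to C6, and C8-C6 is the one new bond. The product as drawn holds a five-membered ring. C8-C9 drops to a single bond, C3-C6 drops to a single bond, and C3-C7 rises to a double bond. C9-C7 is drawn single on both sides of the arrow. The positive charge is drawn on C9 on the right, and the oxygen on C7 is a hydroxyl group there.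

Two conventions come in here. Energies are given in electronic energy at B3LYP-D3(BJ)/def2-SVP in the gas phase, unless something else is named, and a barrier is counted from the minimum at the reactant end of the path. Bond orders are Wiberg bond orders in the IAO basis and charges are IAO charges.

The atoms to watch are C8 and C6. How far apart do they stand on the way up? At 24% of the stretch of the path in which the bonds change the electronic energy at B3LYP-D3(BJ)/def2-SVP in the gas phase is 9.9 kcal/mol above the minimum at the reactant end of the path, with C8-C6 at 2.46 Å (bond order 0.16).

C8 and C6 still hold our attention. Where does the transition state lie? The transition state comes at 52% of the stretch of the path in which the bonds change. There we look again at C8 and C6: at 52% of the stretch of the path in which the bonds change the electronic energy at B3LYP-D3(BJ)/def2-SVP in the gas phase is 13.9 kcal/mol above the minimum at the reactant end of the path, with C8-C6 at 2.13 Å (bond order 0.42).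

How far has the bond change come at this transition state? Judged by how far the bond change has come at the transition state, 40% (under 40% early, over 60% late), the transition state is central; the per cent of the stretch says where it lies on the way, which is another measure. And where on the path does C8-C6 reach half of its change? C8-C6 reaches half of its change at 59% of the stretch of the path in which the bonds change. Along the path the bonds change in one stage.

How high is the climb to the transition state? The climb comes out as a 13.9 kcal/mol barrier in electronic energy above the minimum at the reactant end of the path at B3LYP-D3(BJ)/def2-SVP in the gas phase, with a 13.9 kcal/mol barrier in electronic energy above the minimum at the reactant end of the path at ωB97M-V/def2-TZVP//B3LYP-D3(BJ)/def2-SVP in the gas phase right beside it.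

The point at 52% of the stretch of the path in which the bonds change is not the path's end: its energy stands 22.4 kcal/mol above the minimum at the product end of the path. The calculation finds a reaction energy of -8.5 kcal/mol in electronic energy between the minima at the two ends of the path at B3LYP-D3(BJ)/def2-SVP in the gas phase.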